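`C=C[CH2:4][CH2:9][O:3][C:8](C)=[O:5]>>C=C[CH:4]=[CH2:9].C[C:8](=[O:3])[OH:5]`

Of the atoms in the chain between the vinyl group and the acetate group, and of the two oxygen atoms of the acetate, whose charge changes most on the way to the transition state?

As drawn, `C=C[CH2:4][CH2:9][O:3][C:8](C)=[O:5]` is an acetate ester whose alkyl chain ends in a vinyl group. It splits into the diene `C=C[CH:4]=[CH2:9]` and the acid `C[C:8](=[O:3])[OH:5]`. The bond H4-O5 forms, while H4-C4 breaks and C9-O3 breaks. The reacting atoms form a ring of six atoms at the transition state.

The diene and the acid are two molecules, and at the product end of the path the product molecules lie side by side in one complex.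

Reactant end of the path, transition state, product end: in that order, the named atoms' IAO charges, at B3LYP-D3(BJ)/def2-SVP, in e: H4 0.14, 0.29, 0.35; C4 -0.25, -0.34, -0.12; C9 -0.04, -0.05, -0.31; O3 -0.35, -0.43, -0.47; C8 0.52, 0.54, 0.53; O5 -0.46, -0.46, -0.47.

H4 is a hydrogen of the methylene group next to the vinyl group, and in the acid it sits on the oxygen that was the carbonyl oxygen of the ester. In the calculation, among the named atoms H4 has become more positive by 0.15 e on the way to the transition state, more than any other.

Again reactant end, transition state, product end of the path: the Wiberg orders (IAO basis, at B3LYP-D3(BJ)/def2-SVP) of the bonds that change: H4-O5 0.00, 0.40, 0.79; H4-C4 0.94, 0.42, 0.02; C9-O3 0.92, 0.45, 0.00; C4-C9 1.00, 1.30, 1.85; O3-C8 1.08, 1.44, 1.77; C8-O5 1.78, 1.43, 1.11.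

H4-O5 joins the hydrogen to the carbonyl oxygen, H4-C4 holds it to the carbon beside the vinyl group, and C9-O3 ties the chain to the ester oxygen. For these three, the bonds that form or break have come about equally far at the transition state: between 50% and 57% of their change in bond order.

Over the bonds that form or break (H4-O5, H4-C4 and C9-O3), and not over those that only change their order, the synchronicity at the transition state comes to 0.96; at 1 all of them would have gone through the same share of their change in bond order.

Reactant end of the path, transition state, product end: in that order, the sum of the Wiberg orders of the changing bonds that end at one atom: H4 (H4-O5 and H4-C4): 0.94, 0.82, 0.81, the transition state's neither the lowest nor the highest of the three by as much as 0.10.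

For the ester to reach the ring of six reacting atoms, the calculation gives a barrier of 49.9 kcal/mol in electronic energy above the reactant at its lowest located minimum at ωB97M-V/def2-TZVP//B3LYP-D3(BJ)/def2-SVP in the gas phase.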